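`Br[c:5]1[cH:7][cH:2]o[cH:3]1.O=C/[CH:6]=[CH:9]/C(F)(F)F`

You need two new bonds here, C2-C6 and C3-C9, and you can read both off the reaction as drawn: `Br[c:5]1[cH:7][cH:2]o[cH:3]1.O=C/[CH:6]=[CH:9]/C(F)(F)F>>O=C[C@H:6]1[C@H:2]2O[C@H:3]([C:5](Br)=[CH:7]2)[C@@H:9]1C(F)(F)F`. The step drawn here, read from left to right, is a Diels-Alder reaction.

Start on the left. What is the first molecule? It is a furan, a five-membered ring of four carbons and one oxygen, and bromine stands on C5. Go round the ring from there: C5 is bonded to C7, C7 to C2, C2 to the ring oxygen, that oxygen to C3, and C3 back to C5. Draw the double bonds as C2-C7 and C5-C3, and C2 and C3 are the two ends of the diene, each bonded to the ring oxygen and each bearing one hydrogen. And the second molecule? It is an open chain with the double bond C6-C9. C6 carries the aldehyde group and one hydrogen; C9 carries the trifluoromethyl group and one hydrogen. So C2 joins C6, and C3 joins C9. Which bond breaks outright? None. C2-C7 drops to a single bond, C5-C3 drops to a single bond, and C6-C9 drops to a single bond, while C7-C5 rises to a double bond. At the saddle point the reacting atoms form a ring of six atoms, and the shape is exo, with the aldehyde's carbonyl group s-cis to the double bond C6-C9. What is new in the product? A six-membered carbon ring, bridged by the oxygen between C2 and C3. Its one double bond is C7-C5, with bromine on C5, and the aldehyde group on C6 and the trifluoromethyl group on C9 now hang on that ring.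

On geometries from B3LYP-D3(BJ)/def2-SVP throughout: electronic energies in the gas phase, with barriers from the separated molecules. The barrier of this step: 20.4 kcal/mol at B3LYP/def2-SVP; 10.3 kcal/mol at B3LYP-D3(BJ)/def2-SVP; the move, -10.1 kcal/mol. Its class, 3,831 steps computed alike, has a median of -10.5 kcal/mol for that change, with eight of ten from -12.3 kcal/mol to -9.0 kcal/mol: this step lies inside that span. For a next step of this class computed alike: add the class's median to the barrier at B3LYP/def2-SVP and allow for 1.8 kcal/mol: so near the sum came to the barrier at B3LYP-D3(BJ)/def2-SVP in eight of ten or more of these steps. Tried on this step: 9.9 kcal/mol expected, 10.3 kcal/mol found at B3LYP-D3(BJ)/def2-SVP: off by 0.4 kcal/mol, inside the allowance.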